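Two new bonds have to be made in `C1CC(/[CH:1]=[S+:9]/[O-:6])C1.C[C:2]#[C:8]Br>>C[C:2]1=[C:8](Br)[C@H:1](C2CCC2)[S:9][O:6]1`: C1-C8 forms between the hydrogen-bearing carbon of one molecule and the bromine-bearing carbon of the other, and O6-C2 forms between the oxygen of the first molecule and the methyl-bearing carbon of the second. C1-S9 drops to a single bond, C8-C2 goes from a triple to a double bond, and no bond breaks as drawn.

The sulfur compound `[O-:6]/[S+:9]=[CH:1]/C1CCC1` is a chain of three atoms, C1, S9 and O6. C1 is double-bonded to S9, S9 is single-bonded to O6, and the formal charges are positive on S9 and negative on O6. C1 carries one hydrogen and a cyclobutyl group, a saturated ring of four carbons attached through one ring carbon. As drawn, the cyclobutyl group stands trans to O6 across the double bond between C1 and S9. The partner `C[C:2]#[C:8]Br` is bromopropyne: C2 carries the methyl group, C8 carries the bromine, and neither of these carbons bears a hydrogen.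

At the transition state the reacting atoms form a ring of five atoms. The product `C[C:2]1=[C:8](Br)[C@H:1](C2CCC2)[S:9][O:6]1` has a ring of five atoms as well, running O6, S9, C1, C8, C2 and back to O6, and it carries formal charges on none of its atoms. S9 sits between O6 and C1 as an uncharged ring member. C2 keeps the methyl group and now also bears O6. C8 keeps the bromine and now also bears C1. The ring double bond lies between these two carbons. C1 holds its hydrogen and the intact cyclobutyl group, and it is drawn as a stereocentre with one defined configuration.

A card of this reaction's class is counted over 39 reactions that we have computed ourselves, each with a path that joins its two ends; each is, as drawn, a 1,3-dipolar cycloaddition of a sulfine (a thiocarbonyl oxide) to an alkyne; all of them pair a thiocarbonyl S-oxide with an internal alkyne, and vary in the group trans to the oxygen on the thiocarbonyl S-oxide's hydrogen-bearing carbon and in the group on the triple bond across from the methyl group. The level is ωB97M-V/def2-TZVP//B3LYP-D3(BJ)/def2-SVP in the gas phase, the energies are electronic, and a barrier counts from the separated molecules. The card's median barrier is 21.2 kcal/mol, and eight of ten of its barriers lie between 17.9 kcal/mol and 24.1 kcal/mol. The card's test on itself: each member is left out in turn and given the median of the others; the mean absolute error is 2.0 kcal/mol, and 49% of the estimates lie within two kcal/mol. This reaction's own estimate, made without it, is 21.3 kcal/mol. The barrier from the calculation itself is 20.4 kcal/mol. Against the card's middle eight tenths this barrier lies inside the span. The estimate came out 0.9 kcal/mol too high, a miss smaller than the card's mean error of 2.0 kcal/mol. At the saddle point, C1-C8 measures 2.16 Å to 2.31 Å in eight of ten of the card's reactions, 2.28 Å by the card's estimate and 2.28 Å in the calculation; O6-C2 measures 2.09 Å to 2.28 Å in eight of ten of the card's reactions, 2.20 Å by the card's estimate and 2.21 Å in the calculation. Judged by how far the bond changes have come, the transition state is early.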